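`c1cncc([C:6](c2cccnc2)=[O+:8][O-:2])c1.[NH3:9]`

Which bonds have to be made and broken, among C6-N9, O2-H9 and N9-H9? Read them off the drawing: `c1cncc([C:6](c2cccnc2)=[O+:8][O-:2])c1.[NH3:9]>>c1cncc([C:6](c2cccnc2)([O:8][OH:2])[NH2:9])c1`.

As drawn, from left to right, this step is an addition of an N-H bond across a carbonyl oxide.

What do you have on the left? Two molecules. The first carries the carbonyl oxide unit: C6 is double-bonded to O8, and O8 is singly bonded to the terminal oxygen O2. Mark the formal charges as you go, plus on O8 and minus on O2. The second molecule is ammonia, with N9 as its nitrogen and H9 as one of its three hydrogens.

What sits at C6? Two identical pyridine rings, each joined through a ring carbon that has one further ring carbon between it and the ring nitrogen.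

And on the right? You have one molecule. Start at C6, where C6-N9 is a new bond, and N9 now stands as an amino group on that carbon. Go next to the ammonia, where N9-H9 breaks. Where does H9 end up? On the terminal oxygen, where O2-H9 forms, and that oxygen now closes a hydroperoxy group attached to C6 through O8. Between carbon and oxygen, C6-O8 drops to a single bond. C6 now has four neighbours where it had three, and the product carries neither of the two formal charges.

The class is one in which two molecules become one; each reaction energy is the difference between the separate, relaxed molecules of the two sides: what the product side has, less what the reactant side has; geometries, harmonic frequencies and energies are all computed at B3LYP-D3(BJ)/def2-SVP in the gas phase; free energies are for ideal gases at 298.15 K, each species at 1 atm; the entropy term of a correction is minus that temperature times the change of entropy, so a loss of entropy gives it a plus sign.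

The electronic reaction energy of this step, -40.7 kcal/mol, becomes -26.9 kcal/mol in free energy: the correction amounts to +13.8 kcal/mol.

The entropy term alone comes to +11.2 kcal/mol: the product is one molecule where two moved and turned freely, and that motion is now vibration; beside the entropy term stands +2.6 kcal/mol of zero-point energy and thermal enthalpy.

Leaving the class aside and counting all 30,148 computed steps in which two molecules become one, none larger than 28 non-hydrogen atoms, the corrections have +18.1 kcal/mol as their median, and four in five of them lie from +16.0 kcal/mol to +19.8 kcal/mol; without a class to go by, the rule by the count of molecules gives the estimate: the electronic reaction energy plus 18.1 kcal/mol, with a margin of 2.1 kcal/mol. That count is mostly of cycloadditions, though, and a whole class of any kind can lie outside its margin, often at about 15 kcal/mol.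

Taken by itself, this class has 41 counted steps with a median correction of +15.8 kcal/mol, and +13.9 kcal/mol to +17.2 kcal/mol holds four in five; this step's own correction lies under that range.

Knowing the class sharpens the estimate: add 15.8 kcal/mol to the electronic reaction energy of a further step to reach the one in free energy, margin 1.9 kcal/mol (how far that range reaches from its median: at least four in five of the counted steps stay within that margin); a margin here is on the correction alone, not on the reaction energy's own accuracy.

Worked on this step, the rule by the count of molecules gives -22.6 kcal/mol; the calculation has -26.9 kcal/mol; the two lie 4.3 kcal/mol apart, outside the count's margin of 2.1 kcal/mol.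

With the class known, -40.7 kcal/mol plus 15.8 kcal/mol comes to -24.9 kcal/mol, which leaves 2.0 kcal/mol to the computed -26.9 kcal/mol, outside the class's margin of 1.9 kcal/mol; the nearer estimate is the class's.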